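In `C/[C:8](C1CC1)=[S+:6]\[O-:9].c1coc([C:5]#[CH:7])n1>>C[C@:8]1(C2CC2)[S:6][O:9][C:5](c2ncco2)=[CH:7]1`, the left side holds two molecules. In the first, C8 carries a methyl group and a cyclopropyl ring and is doubly bonded to S6; S6 also bears O9, with the formal positive charge on S6 and the formal negative charge on O9. In the second, C5 and C7 are joined by a triple bond. C5 carries an oxazole ring, attached through the ring carbon between oxygen and nitrogen, and C7 is the terminal carbon with its hydrogen. Two bonds form, C8-C7 and O9-C5. C8-S6 drops to a single bond and C7-C5 drops to a double bond. In the product, C8, S6, O9, C5 and C7 make up a ring of five atoms, with the methyl group and the cyclopropyl ring on C8 and the oxazole ring on C5.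

The step drawn here, read from left to right, is a 1,3-dipolar cycloaddition of a sulfine (a thiocarbonyl oxide) to an alkyne.

At the saddle point of this step the reacting atoms form a ring of five atoms. That saddle point and the minima on both sides were optimised at B3LYP-D3(BJ)/def2-SVP in the gas phase, and every other level here is a single point on those geometries. How high is the barrier at the level of the geometry? What does each of the other levels give, and how far does each number lie from the first?

For all that comes, the level is B3LYP-D3(BJ)/def2-SVP in the gas phase and the energies are given in electronic energy, unless something else is named; a barrier is counted from the separated molecules. The calculation at the geometry's own level gives a barrier in electronic energy above the separated molecules at B3LYP-D3(BJ)/def2-SVP in the gas phase that comes to 12.8 kcal/mol. A change of basis set alone yields a barrier in electronic energy above the separated molecules at B3LYP-D3(BJ)/6-31G(d)//B3LYP-D3(BJ)/def2-SVP in the gas phase that comes to 12.0 kcal/mol. Another functional on the original basis set brings a barrier in electronic energy above the separated molecules at PBE0-D3(BJ)/def2-SVP//B3LYP-D3(BJ)/def2-SVP in the gas phase that comes to 12.4 kcal/mol. A third functional on that basis set brings a barrier in electronic energy above the separated molecules at ωB97X-D/def2-SVP//B3LYP-D3(BJ)/def2-SVP in the gas phase that comes to 18.3 kcal/mol. A level with a new functional and a new basis set brings a barrier in electronic energy above the separated molecules at M06-2X/6-311+G(d,p)//B3LYP-D3(BJ)/def2-SVP in the gas phase that comes to 18.4 kcal/mol.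

Now the energy of the whole step, in the same order of levels. The geometry's own level has a reaction energy of -61.7 kcal/mol in electronic energy between the separate, relaxed molecules of the two sides at B3LYP-D3(BJ)/def2-SVP in the gas phase. The change of basis set yields a reaction energy of -60.0 kcal/mol in electronic energy between the separate, relaxed molecules of the two sides at B3LYP-D3(BJ)/6-31G(d)//B3LYP-D3(BJ)/def2-SVP in the gas phase. The next level brings a reaction energy of -69.3 kcal/mol in electronic energy between the separate, relaxed molecules of the two sides at PBE0-D3(BJ)/def2-SVP//B3LYP-D3(BJ)/def2-SVP in the gas phase. The level after it brings a reaction energy of -66.7 kcal/mol in electronic energy between the separate, relaxed molecules of the two sides at ωB97X-D/def2-SVP//B3LYP-D3(BJ)/def2-SVP in the gas phase. The last of the series brings a reaction energy of -60.4 kcal/mol in electronic energy between the separate, relaxed molecules of the two sides at M06-2X/6-311+G(d,p)//B3LYP-D3(BJ)/def2-SVP in the gas phase.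

How far, then, does each barrier lie from the one at the level of the geometry? For the change of basis set, going from B3LYP-D3(BJ)/def2-SVP to B3LYP-D3(BJ)/6-31G(d)//B3LYP-D3(BJ)/def2-SVP, in electronic energy in the gas phase, moves the barrier, counted from the separated molecules, by 0.8 kcal/mol, which counts as about the same. On the side of the functionals, going from B3LYP-D3(BJ)/def2-SVP to PBE0-D3(BJ)/def2-SVP//B3LYP-D3(BJ)/def2-SVP, in electronic energy in the gas phase, moves the barrier, counted from the separated molecules, by 0.4 kcal/mol, which counts as about the same. For the third functional, going from B3LYP-D3(BJ)/def2-SVP to ωB97X-D/def2-SVP//B3LYP-D3(BJ)/def2-SVP, in electronic energy in the gas phase, raises the barrier, counted from the separated molecules, by 5.5 kcal/mol. Lastly, going from B3LYP-D3(BJ)/def2-SVP to M06-2X/6-311+G(d,p)//B3LYP-D3(BJ)/def2-SVP, in electronic energy in the gas phase, raises the barrier, counted from the separated molecules, by 5.6 kcal/mol. Outside that comparison, ωB97M-V/def2-TZVP, which benchmarks usually find more accurate, gives this step a barrier of 22.9 kcal/mol and a reaction energy of -51.5 kcal/mol on the same geometries.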